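Let me read the drawing before anything else. The ethyl member is `CC/[CH:4]=[N+:6](/C)[CH2-:2].c1ccc([C:8]#[CH:5])nc1>>CC[C@H:4]1[N:6](C)[CH2:2][CH:5]=[C:8]1c1ccccn1`. C4 carries the ethyl group, and C4 is a reacting atom. C2 carries only hydrogens. N6, with its methyl group, sits between C2 and C4. The alkyne `[CH:5]#[C:8]c1ccccn1` brings C8, which bears the pyridine ring, and C5, which bears a hydrogen. Two bonds form, C4-C8 and C2-C5. A five-membered ring closes. The other member starts from `[CH2-:2]/[N+:6](C)=[CH:4]\[C:1](C)=O`. Its acetyl group stands on C4, in the place of the ethyl group. The one change sits directly on an atom that gains a bond.

What should that change do? The forecaster reasoned that the carbonyl would pull electron density out of the ylide and stabilize the starting molecule. It expected a weaker donation into the alkyne as well. It reasoned that the conjugation to the carbonyl would be lost as C4 turned tetrahedral. The ethyl group should leave the ylide a strong donor. The forecaster concluded that the ethyl member should have the lower barrier. It guessed a size for the gap as well.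

What follows is electronic energy at ωB97M-V/def2-TZVP on geometries from B3LYP-D3(BJ)/def2-SVP in the gas phase, with each barrier counted from the separated molecules, wherever nothing else is named. The blind forecast that the ethyl member would have the lower barrier holds: the barrier in electronic energy above the separated molecules at ωB97M-V/def2-TZVP//B3LYP-D3(BJ)/def2-SVP in the gas phase for the acetyl member, 2.3 kcal/mol, is higher than that for the ethyl member, -1.6 kcal/mol. On the size of the gap, the blind forecast of 3.0 kcal/mol for the gap by which the ethyl member would lie below the other, both barriers taken in electronic energy above the separated molecules at ωB97M-V/def2-TZVP//B3LYP-D3(BJ)/def2-SVP in the gas phase, came out 0.9 kcal/mol too small, which counts as a hit. In the calculation, the barrier in electronic energy above the separated molecules at ωB97M-V/def2-TZVP//B3LYP-D3(BJ)/def2-SVP in the gas phase of the ethyl member lies 3.9 kcal/mol below that of the acetyl member.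

Now I go to the transition states. By bond order is meant the Wiberg bond order in the IAO basis, by charge the IAO charge, at B3LYP-D3(BJ)/def2-SVP. The change sits on C4, and I begin with the bond at that carbon, C4-C8. The two members are about the same in the C4-C8 distance and the charge on C5, all at the transition state. I set the two forming bonds side by side, one member at a time. C2-C5 at the transition state of the ethyl member, 2.37 Å, is shorter than C4-C8, 2.72 Å. Now the same two bonds once more. C2-C5 at the transition state of the acetyl member, 2.21 Å, is shorter than C4-C8, 2.69 Å. In terms of progress, at the transition state of the acetyl member, C2-C5 is further along than C4-C8. I take C2-C5 across the pair, at the methylene end. C2-C5 at the transition state of the acetyl member, 2.21 Å, is shorter than that bond at the transition state of the ethyl member, 2.37 Å. How far along the path does each saddle point sit? The transition state is early in both members.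

I turn to the charges, starting at the changed carbon. The charge on C4 at the transition state of the ethyl member, -0.10 e, is more positive than that at the transition state of the acetyl member, -0.18 e. The alkyne carbon that meets C4 is C8. The charge on C8 at the transition state of the ethyl member, -0.08 e, is more negative than that at the transition state of the acetyl member, -0.04 e. Where does the step end? The reaction energy in electronic energy between the separate, relaxed molecules of the two sides at ωB97M-V/def2-TZVP//B3LYP-D3(BJ)/def2-SVP in the gas phase for the ethyl member, -89.6 kcal/mol, is lower than that for the acetyl member, -75.2 kcal/mol. I check one further pair of barriers. The barrier in electronic energy above the separated molecules at B3LYP-D3(BJ)/def2-SVP in the gas phase for the ethyl member, -7.1 kcal/mol, is lower than that for the acetyl member, -2.9 kcal/mol.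

Now C2, the methylene end. The charge on C2 at the transition state of the ethyl member, -0.31 e, is more negative than that at the transition state of the acetyl member, -0.20 e. Does the charge on C2 go along with the barrier in this pair? In this pair the lower barrier in electronic energy above the separated molecules at ωB97M-V/def2-TZVP//B3LYP-D3(BJ)/def2-SVP in the gas phase goes with the more negative charge on C2 at the transition state.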